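Question: for the step `[H]/N=[CH:3]\[C:9](N)(/C=N/[H])[CH:4]=[O:5]>>[H]/N=[CH:3]\[O:5]/[CH:4]=[C:9](N)\C=N\[H]`, how high is the barrier, and how does that number depend on the level at which the energies are taken?

Answer. Start with the groups around the reacting atoms in `[H]/N=[CH:3]\[C:9](N)(/C=N/[H])[CH:4]=[O:5]`. C9 is a quaternary carbon that carries four substituents: an amino group, the aldehyde carbon C4 with its oxygen O5, the imine carbon C3, and a second imine carbon that takes no part in the step. C3 is doubly bonded to a nitrogen that bears a hydrogen, and it keeps this double bond throughout. In the product `[H]/N=[CH:3]\[O:5]/[CH:4]=[C:9](N)\C=N\[H]` the same C3 sits on O5, and C9 is left with three substituents.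

The changes can be read from these two drawings. C3-O5 forms. C9-C3 breaks. C9-C4 rises to a double bond. C4-O5 drops to a single bond. The imine carbon thus migrates from carbon to the aldehyde oxygen, and an aldehyde turns into an enol ether. At the saddle point the reacting atoms C3, C9, C4 and O5 form a ring of four atoms.

What does such a migration cost, and where does the product end lie relative to the reactant end? The convention comes before any energy: barriers are counted from the minimum at the reactant end of the path; unless something else is named they are given in electronic energy, in the gas phase, at B3LYP-D3(BJ)/def2-SVP. The saddle point and the minima on both sides were optimised at that level, and every other level is a single point on those geometries.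

At the geometry's own level the calculation finds a barrier of 53.0 kcal/mol in electronic energy above the minimum at the reactant end of the path at B3LYP-D3(BJ)/def2-SVP in the gas phase. The step comes with a -2.2 kcal/mol reaction energy in electronic energy between the minima at the two ends of the path at B3LYP-D3(BJ)/def2-SVP in the gas phase.

What remains of these numbers once the dispersion term is left out? The single points yield a barrier of 52.9 kcal/mol in electronic energy above the minimum at the reactant end of the path at B3LYP/def2-SVP//B3LYP-D3(BJ)/def2-SVP in the gas phase. Against the geometry's own level, going from B3LYP-D3(BJ)/def2-SVP to B3LYP/def2-SVP//B3LYP-D3(BJ)/def2-SVP, in electronic energy in the gas phase, moves the barrier, counted from the minimum at the reactant end of the path, by 0.1 kcal/mol, which counts as about the same. Between the two ends of the path this level has a -4.8 kcal/mol reaction energy in electronic energy between the minima at the two ends of the path at B3LYP/def2-SVP//B3LYP-D3(BJ)/def2-SVP in the gas phase.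

What does the third level give? Its single points put the saddle point at a barrier of 60.5 kcal/mol in electronic energy above the minimum at the reactant end of the path at ωB97M-V/def2-TZVP//B3LYP-D3(BJ)/def2-SVP in the gas phase. For the two ends of the path one obtains a 2.2 kcal/mol reaction energy in electronic energy between the minima at the two ends of the path at ωB97M-V/def2-TZVP//B3LYP-D3(BJ)/def2-SVP in the gas phase. As for the shift, going from B3LYP-D3(BJ)/def2-SVP to ωB97M-V/def2-TZVP//B3LYP-D3(BJ)/def2-SVP, in electronic energy in the gas phase, raises the barrier, counted from the minimum at the reactant end of the path, by 7.5 kcal/mol.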